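Start with the drawing, and look at which groups sit on or next to the reacting atoms: `C[c:6]1[cH:7][cH:4]c(=O)o[cH:3]1.O=[N+]([O-])c1ccc([C:8]#[CH:2])cc1>>C[C:6]1=[CH:7][C@H:4]2C(=O)O[C@@H:3]1[CH:2]=[C:8]2c1ccc([N+](=O)[O-])cc1`. The step drawn here, read from left to right, is a Diels-Alder reaction of a 2-pyrone with an alkyne. What do you find on the ring, `C[c:6]1[cH:7][cH:4]c(=O)o[cH:3]1`? The ring oxygen sits on C3, the ester carbonyl carbon sits on C4, and the methyl group stands on C6, the ring neighbour of C3. And on the alkyne, `[CH:2]#[C:8]c1ccc([N+](=O)[O-])cc1`? C8 bears a phenyl ring with a nitro group para to the alkyne, and C2 is the terminal carbon, which carries a hydrogen.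

Now turn to the right side, where `C[C:6]1=[CH:7][C@H:4]2C(=O)O[C@@H:3]1[CH:2]=[C:8]2c1ccc([N+](=O)[O-])cc1` is a single bicyclic ring ester. Which bonds are new? C4-C8 forms and C3-C2 forms. The carbon bearing the aryl group is bonded to the carbon beside the carbonyl, and the terminal alkyne carbon is bonded to the carbon beside the ring oxygen. The ester group now spans C3 and C4 as a bridge, and both of these atoms are stereocentres in the product as drawn.

Which bonds are gone? No connection between two atoms is lost in the drawing. What you see is a change of bond type: C6-C3 drops to a single bond, C4-C7 drops to a single bond, and C7-C6 rises to a double bond. C8-C2 is triple on the left and double on the right.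

Each reaction energy is the difference between the separate, relaxed molecules of the two sides: what the product side has, less what the reactant side has; everything here is at B3LYP-D3(BJ)/def2-SVP in the gas phase, the geometries and harmonic frequencies too; the class is one in which two molecules become one. This step's reaction energy is -38.9 kcal/mol in electronic energy and -34.7 kcal/mol with zero-point energy: a correction of +4.2 kcal/mol. The correction is a change in zero-point energy, the energy that every vibration keeps even at absolute zero: one molecule made from two has more vibrations than the two had together. Over 22,029 computed steps of every class in which two molecules become one (up to 28 non-hydrogen atoms), the middle one of the corrections is +4.5 kcal/mol; four in five stay between +3.4 kcal/mol and +5.6 kcal/mol; without a class to go by, the estimate is the electronic reaction energy plus 4.5 kcal/mol, give or take 1.1 kcal/mol. That margin comes from the classes counted, most of them cycloadditions, and holds less often outside them. Within the class, over 389 counted steps, the correction has its median at +4.1 kcal/mol; +3.7 kcal/mol to +4.6 kcal/mol holds four of five; this step's own correction lies inside that range. For a further step of the class: add 4.1 kcal/mol to its electronic reaction energy to obtain the one with zero-point energy; margin 0.5 kcal/mol (how far that range reaches from its median); neither margin says how accurate a reaction energy is at this level: each measures the spread of the correction. The coarser rule, worked on this step, gives -34.4 kcal/mol where the calculation has -34.7 kcal/mol: 0.3 kcal/mol apart, inside the coarser rule's margin of 1.1 kcal/mol. With the class's median instead, -38.9 kcal/mol plus 4.1 kcal/mol makes -34.8 kcal/mol, 0.1 kcal/mol away from the computed -34.7 kcal/mol, inside the class's margin of 0.5 kcal/mol; the nearer estimate is the class's.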